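The propyl member: `CCC[C:2]1=[C:5](C(F)(F)F)[C@H:7]2CC[C@@H:3]1[C:1]2=[O:6]>>CCC[C:2]1=[CH:3]CC[CH:7]=[C:5]1C(F)(F)F.[C-:1]#[O+:6]`. The 3-cyanophenyl member: `N#Cc1cccc([C:2]2=[C:5](C(F)(F)F)[C@H:7]3CC[C@@H:3]2[C:1]3=[O:6])c1>>N#Cc1cccc([C:2]2=[CH:3]CC[CH:7]=[C:5]2C(F)(F)F)c1.[C-:1]#[O+:6]`. As drawn, from left to right, either reaction is a cheletropic loss of carbon monoxide from a cyclic ketone to a diene.

Same in both: the skeleton and the bonds that change. Each reactant is a bicyclic ketone, a six-membered carbon ring with a one-carbon carbonyl bridge across it. The bridge carbon is C1, double-bonded to O6, and it is held by the two ring carbons C3 and C7. One side of the ring between C3 and C7 is a plain two-carbon methylene chain. The other side is C2 and C5, joined by the ring's double bond, with C2 bonded to C3 and C5 bonded to C7. C5 carries a trifluoromethyl group in both members.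

Two bonds break, C7-C1 and C3-C1, and none forms between atoms that were apart. C1 leaves with O6 as carbon monoxide. In the ring, C7-C5 rises to a double bond, C2-C3 rises to a double bond, and C5-C2 drops to a single bond; in the departing bridge, C1-O6 rises to a triple bond. The products are carbon monoxide and a six-membered ring with two conjugated double bonds.

The one group that differs sits on C2: a propyl chain in the propyl member, and in the 3-cyanophenyl member a benzene ring with its cyano group meta to the ring carbon bound to C2. C2 itself loses no neighbour. It stands next to C3, which loses its bond to C1, and it stays bonded to the group in the diene.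

The numbers compared are electronic energies in the gas phase; either member's barrier starts from the reactant at its lowest located minimum; two barriers that lie 1.0 kcal/mol or less apart count as too close to call; no structure is optimised anew for either level: the geometries are those of B3LYP-D3(BJ)/def2-SVP. At M06-2X/def2-TZVP one finds a barrier of 35.8 kcal/mol for the propyl member and of 35.0 kcal/mol for the 3-cyanophenyl member: the two lie 0.8 kcal/mol apart, too close to call. At ωB97M-V/def2-TZVP the calculation gives 38.6 kcal/mol for the propyl member and 37.4 kcal/mol for the 3-cyanophenyl member; the gap is 1.2 kcal/mol, and the lower barrier is the 3-cyanophenyl member's. Going from M06-2X/def2-TZVP to ωB97M-V/def2-TZVP, the barrier of the propyl member moves by +2.8 kcal/mol, that of the 3-cyanophenyl member by +2.4 kcal/mol; the gap, the 3-cyanophenyl member's barrier less the propyl member's, goes from -0.8 kcal/mol to -1.2 kcal/mol: a move of 0.4 kcal/mol. For the 320 pairs counted in this class, which 264 reactions make up, a barrier's move has a median size of 2.4 kcal/mol, a gap's move one of 0.2 kcal/mol, and eight of ten gaps move by no more than 0.4 kcal/mol; the order that is called at M06-2X/def2-TZVP, in 144 pairs, stands at ωB97M-V/def2-TZVP in 123, is turned round in none and is too close to call in 21; the count holds this pair too. With a further pair of the class in view, the gap at ωB97M-V/def2-TZVP is usually found within 0.4 kcal/mol of the gap at M06-2X/def2-TZVP; a barrier by itself moves by 2.4 kcal/mol in the median, at least twice as far as a gap (0.2 kcal/mol); how true either level is lies outside these numbers. This pair's own move of the gap, 0.4 kcal/mol, lies within the 0.4 kcal/mol of eight in ten; too close to call at M06-2X/def2-TZVP, the pair's order is called at ωB97M-V/def2-TZVP: the 3-cyanophenyl member has the lower barrier.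

How often such an estimate holds was counted on some computed cases of the class; for further cases it may hold less often.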